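Let us start from what stands on the board. The hydroxy member is `C[NH:1][C:4](=[O:2])[CH:7](O)[CH:8]=O` and the amino member is `C[NH:1][C:4](=[O:2])[CH:7](N)[CH:8]=O`. In both, the amide nitrogen N1 is joined to the carbonyl carbon C4, C4 to C7, and C7 to the aldehyde carbon C8. The new bond N1-C8 forms, C7-C8 breaks and N1-C4 breaks, and the four reacting atoms make a ring of four. What leaves is a ketene, `[O:2]=[C:4]=[CH:7]O` or `N[CH:7]=[C:4]=[O:2]`, and the formamide `CNC=O`. The one change between the two sits on C7, an atom that gives up a bond in this step.

What would one say from the structures alone? The forecaster reasoned that C7 would take on the planar character of a ketene end as its bond to the aldehyde carbon stretches. It reasoned that a lone pair on the neighbouring group would feed the growing cumulated system, and that nitrogen should do this better than oxygen. The forecaster also thought that the hydroxy group would tie itself to a nearby carbonyl oxygen in the reactant, and that this contact would have to be partly given up on the way. Both arguments should help the amino member, with a clear gap expected.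

Before we write an energy on the board, the convention: energies are given in electronic energy at ωB97M-V/def2-TZVP//B3LYP-D3(BJ)/def2-SVP in the gas phase, unless something else is named, and a barrier is counted from the minimum at the reactant end of the path. On which barrier is which, the blind forecast that the amino member would have the lower barrier holds: the barrier in electronic energy above the minimum at the reactant end of the path at ωB97M-V/def2-TZVP//B3LYP-D3(BJ)/def2-SVP in the gas phase for the amino member, 53.2 kcal/mol, is lower than that for the hydroxy member, 54.5 kcal/mol. Put as a difference, the barrier in electronic energy above the minimum at the reactant end of the path at ωB97M-V/def2-TZVP//B3LYP-D3(BJ)/def2-SVP in the gas phase of the hydroxy member lies 1.3 kcal/mol above that of the amino member. On the size of the gap, the blind forecast of 3.0 kcal/mol for the gap by which the amino member would lie below the other, both barriers taken in electronic energy above the minimum at the reactant end of the path at ωB97M-V/def2-TZVP//B3LYP-D3(BJ)/def2-SVP in the gas phase, came out 1.7 kcal/mol too large, which counts as a hit.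

Now the transition states, and again a convention: charges are IAO charges and bond orders are Wiberg bond orders in the IAO basis, at B3LYP-D3(BJ)/def2-SVP. The group stands on C7. We ask about that atom, and the calculation gives that the charge on C7 at the transition state of the amino member, -0.18 e, is more negative than that at the transition state of the hydroxy member, -0.07 e. For the rest of the four-membered ring, the two members are about the same in the share of its change in bond order that N1-C8 has made, the share of its change in bond order that C7-C8 has made, the share of its change in bond order that N1-C4 has made, the charge on C8, the charge on C4 and the charge on N1, all at the transition state. On the two bonds at C8, at the transition state of the amino member, C7-C8 and N1-C8 are about equally far along. As for the place along the path, the transition state is central in both members. Where does each step end? The calculation gives that the reaction energy in electronic energy between the minima at the two ends of the path at ωB97M-V/def2-TZVP//B3LYP-D3(BJ)/def2-SVP in the gas phase for the hydroxy member, 26.1 kcal/mol, is higher than that for the amino member, 21.3 kcal/mol.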